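`CC(C)C[N:1](C)C.C#C[CH2:2][Br:5]`

Student: What happens when this amine meets this alkyl bromide, and how high is the barrier on the way?

Tutor: Let us take it slowly and start with the bonds. N1-C2 forms and C2-Br5 breaks in the reaction `CC(C)C[N:1](C)C.C#C[CH2:2][Br:5]>>C#C[CH2:2][N+:1](C)(C)CC(C)C.[Br-:5]`. Those are the only two bonds that change, so everything else in the drawing stays as it is. Read the left side atom by atom. N1 carries three carbon groups: two methyl groups and a branched four-carbon chain. It has no formal charge. C2 is a methylene carbon that holds Br5, and on its other side it is joined to the carbon-carbon triple bond at the end of its three-carbon chain. Now read the right side. N1 carries four carbon groups, C2 is the fourth of them, and the nitrogen has a positive formal charge. Br5 stands alone with a negative formal charge. Both molecules on the left are neutral, so the two charges appear in this very step. The triple bond is drawn the same on both sides.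

As drawn, from left to right, this step is a Menshutkin reaction (an amine with an alkyl halide).

Two conventions hold for everything below. Energies are given in electronic energy at B3LYP-D3(BJ)/ma-def2-SVP (with p functions on hydrogen) in a conductor-like polarizable continuum model of acetonitrile, unless something else is named, and a barrier is counted from the complex of the two partners; the geometries were optimised in that medium too. Bond orders are Wiberg bond orders in the IAO basis.

Take a point on the climb and read N1-C2 and C2-Br5 there. 27% into the stretch of the path in which the bonds change, the electronic energy at B3LYP-D3(BJ)/ma-def2-SVP (with p functions on hydrogen) in a conductor-like polarizable continuum model of acetonitrile stands at 4.7 kcal/mol above the complex of the two partners; N1-C2 is 2.44 Å long (bond order 0.18), C2-Br5 is 2.33 Å long (0.61).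

Where does the transition state lie? The transition state lies at 35% of the stretch of the path in which the bonds change.

How far have the bond changes come at that point? Judged by how far the bond changes have come, the transition state is early.

How high does the transition state stand? The climb comes out as a 5.0 kcal/mol barrier in electronic energy above the complex of the two partners at B3LYP-D3(BJ)/ma-def2-SVP (with p functions on hydrogen) in a conductor-like polarizable continuum model of acetonitrile. Beside it stands an 11.4 kcal/mol barrier in electronic energy above the complex of the two partners at ωB97M-V/def2-TZVP//B3LYP-D3(BJ)/ma-def2-SVP (with p functions on hydrogen) in a conductor-like polarizable continuum model of acetonitrile.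

The path runs in one stage.

For the next look, keep your eye on C2, with N1 on one side and Br5 on the other. 75% into the stretch of the path in which the bonds change, the electronic energy at B3LYP-D3(BJ)/ma-def2-SVP (with p functions on hydrogen) in a conductor-like polarizable continuum model of acetonitrile stands at 5.8 kcal/mol below the complex of the two partners; N1-C2 is 1.91 Å long (bond order 0.65), C2-Br5 is 2.78 Å long (0.13). The point at 75% of that stretch is not the path's end: its energy stands 23.0 kcal/mol above the minimum at the product end of the path. The step has a reaction energy in electronic energy between the minima at the two ends of the path at B3LYP-D3(BJ)/ma-def2-SVP (with p functions on hydrogen) in a conductor-like polarizable continuum model of acetonitrile that comes to -28.8 kcal/mol.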